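Let us read the structures before anything else, and here is the reaction as drawn: `C1CC1[NH2+:1][BH3-:7].C1CC[C:4](=[O:2])C1>>C1CC1[NH:1][BH2:7].C1CC[CH:4]([OH:2])C1`. What sits on the nitrogen, N1? You find a cyclopropyl group, the hydrogen H1, a second hydrogen and the boron B7. That cyclopropyl group is a three-membered ring of carbon atoms. And what sits on B7? Three hydrogens, one of them named H7. As drawn, N1 bears a formal plus charge and B7 a formal minus charge.

Now the other partner, cyclopentanone, a ring of five carbon atoms. One ring carbon, C4, holds a double bond to the oxygen O2, and its two neighbours in the ring are methylene groups. Neither C4 nor O2 carries a hydrogen on the left of the arrow, while N1 and B7 both do.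

Where do the named hydrogens end up? Look to the right of the arrow: the former H1 stands on O2 and the former H7 stands on C4. You can see the pairing at once: the hydrogen from nitrogen goes to oxygen, and the hydrogen from boron goes to carbon. The ketone has become cyclopentanol, so C4-O2 drops to a single bond. The other product keeps its cyclopropyl group on N1, with one hydrogen on N1 and two on B7, and neither atom bears a formal charge. N1 and B7 stay bonded to each other. Both rings are still there on the right, so neither of them opens.

How many bonds must form and break, then? Two bonds form and two break, and the drawing shows them all in one step, so there is one saddle point to ask about. How high does it stand?

Each number in a solvent rests on single points at the gas-phase geometries, in electronic energy at B3LYP-D3(BJ)/def2-SVP, and is set against the gas phase; the barrier is counted from the complex of the two partners; up to 0.5 kcal/mol counts as about the same.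

For this saddle point the calculation gives a barrier of 15.8 kcal/mol in the gas phase.

In the conductor-like model acetonitrile raises the barrier by 3.1 kcal/mol and toluene raises it by 1.7 kcal/mol.

In SMD acetonitrile raises the barrier by 4.6 kcal/mol and toluene raises it by 2.2 kcal/mol.

Between the conductor-like model and SMD the barrier differs most for acetonitrile: by 1.5 kcal/mol, SMD's being the higher.

The charges are IAO charges.

The named atoms are N1, B7 and H1, H7 of the amine half and C4, O2 of the ketone as drawn: H1-N1 and B7-H7 break, H1-O2 and H7-C4 form, and C4-O2 drops to a single bond.

The named atoms bear 0.14 e less charge, whatever its sign, at the transition state than at the reactant end of the path.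

Of every 100 steps computed alike whose named atoms bear over 0.10 e less charge, signs aside, at the transition state, acetonitrile in the conductor-like model lowers the barrier in 31, leaves it about the same in 35 and raises it in 34: this step is one of the 34 with the higher barrier; in SMD acetonitrile raises this step's barrier.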